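Notes to self, groups at the reacting atoms to start with. On the left stands `CO[CH2:6][C@H:2](C)[O:1][C:5](SC)=[S:3]`, a methyl xanthate ester. C6 is a methylene carbon bearing a methoxy group and two hydrogens, one of them H6. Next to it, C2 is a stereocentre bearing a methyl group, one hydrogen and O1. O1 links C2 to C5, and C5 holds S3 as a thiocarbonyl sulfur along with a methylthio group. The whole step as drawn: `CO[CH2:6][C@H:2](C)[O:1][C:5](SC)=[S:3]>>CO/[CH:6]=[CH:2]/C.CS[C:5](=[O:1])[SH:3]`. The step drawn here, read from left to right, is a Chugaev elimination.

The right side has two separate molecules. One is `C/[CH:2]=[CH:6]/OC`, an enol ether with the methoxy group on C6 and the methyl group on C2. The other is `CS[C:5](=[O:1])[SH:3]`, a small open-chain molecule in which C5 carries O1 as its carbonyl oxygen, a methylthio group and S3 as a thiol sulfur. H6 passes from C6 to S3: H6-S3 is new on the product side and H6-C6 is gone. C2-O1 is gone as well, and that bond is the one joining the two product molecules in the reactant. C6-C2 rises to a double bond, and C2 is no longer a stereocentre. O1-C5 rises to a double bond, and C5-S3 drops to a single bond. The transition state has a ring of six atoms: H6, C6, C2, O1, C5 and S3.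

By reaction energy is meant the difference between the separate, relaxed molecules of the two sides; electronic energies in the gas phase are used throughout; one set of geometries, optimised at B3LYP-D3(BJ)/def2-SVP, serves both levels. This step's reaction energy reads 5.3 kcal/mol at B3LYP/def2-SVP and 11.0 kcal/mol at B3LYP-D3(BJ)/def2-SVP; the shift is +5.7 kcal/mol. Within the class, over 148 counted steps, the median shift is +7.6 kcal/mol and eight of ten fall between +5.4 kcal/mol and +10.0 kcal/mol; this step, one of those counted, lies inside that span. Given a further step of the class, add 7.6 kcal/mol to its reaction energy at B3LYP/def2-SVP to estimate the one at B3LYP-D3(BJ)/def2-SVP, allowing 2.4 kcal/mol (how far that span reaches from its median); that margin is on the change of level alone. On this step: 5.3 kcal/mol plus 7.6 kcal/mol gives 12.9 kcal/mol, where B3LYP-D3(BJ)/def2-SVP gives 11.0 kcal/mol; the difference, 1.9 kcal/mol, is inside the margin.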